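A: Start with the drawing: `c1ccc([S:5][O:2][CH2:3][C:6]#[C:9]c2cccnc2)cc1>>c1ccc([S@@:5]([C:9](c2cccnc2)=[C:6]=[CH2:3])=[O:2])cc1`. Sulfur S5 carries a phenyl group and is bonded to O2. O2 sits on the methylene carbon C3, and C3 is attached to the alkyne carbon C6. The other alkyne carbon, C9, carries the pyridine ring.

B: Which bonds have to change?

A: C9-S5 forms and C3-O2 breaks. C6-C9 drops from a triple to a double bond, C6-C3 rises to a double bond, and O2-S5 rises to a double bond too. At the transition state the reacting atoms form a ring of five atoms.

B: So what is the step?

A: The step drawn here, read from left to right, is a [2,3]-sigmatropic rearrangement of a propargylic sulfenate to an allenyl sulfoxide.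

B: What should the structures promise for the climb?

A: The forecaster reasoned that the sulfur lone pairs should attack C9. It argued that the phenyl group could accept positive charge at sulfur. It expected the pyridine ring to ease the partial charge at C9. The forecaster judged the carbon-oxygen bond to be weak and polar. It concluded that the intrinsic cost should be small.

B: And the balance of the whole step?

A: The forecaster reasoned that a sulfoxide should be much the stabler partner of the pair. It thought that the new sulfur-oxygen double bond and carbon-sulfur bond would outweigh the two single bonds they replace. It expected the allene to cost only slightly against the arylalkyne. It concluded that the step should be strongly downhill.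

B: Then let us have the climb. What is the convention?

A: The setting, unless another is named: electronic energy, ωB97M-V/def2-TZVP//B3LYP-D3(BJ)/def2-SVP, the gas phase, with a barrier measured from the reactant at its lowest located minimum. The saddle point stands at a barrier that comes to 24.5 kcal/mol in electronic energy above the reactant at its lowest located minimum at ωB97M-V/def2-TZVP//B3LYP-D3(BJ)/def2-SVP in the gas phase. On that climb: the blind forecast of 17.0 kcal/mol for the barrier in electronic energy above the reactant at its lowest located minimum at ωB97M-V/def2-TZVP//B3LYP-D3(BJ)/def2-SVP in the gas phase lies 7.5 kcal/mol under the calculated value.

B: And from the minimum at the reactant end of the path?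

A: From there the calculation has a barrier that comes to 24.5 kcal/mol in electronic energy above the minimum at the reactant end of the path at ωB97M-V/def2-TZVP//B3LYP-D3(BJ)/def2-SVP in the gas phase.

B: Keep the geometries and change the method. What comes out?

A: On the geometries optimised at B3LYP-D3(BJ)/def2-SVP, the saddle point's and those of the minima on both sides, the barrier in electronic energy above the reactant at its lowest located minimum in the gas phase comes to 22.0 kcal/mol at B3LYP-D3(BJ)/def2-SVP, 15.4 kcal/mol at B3LYP-D3(BJ)/def2-TZVP, 24.3 kcal/mol at PBE0-D3(BJ)/def2-SVP, 30.3 kcal/mol at ωB97X-D/def2-SVP and 24.5 kcal/mol at ωB97M-V/def2-TZVP.

B: Take the geometry's own level as the reference. What does another basis set do?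

A: With B3LYP-D3(BJ)/def2-SVP as the reference, B3LYP-D3(BJ)/def2-TZVP//B3LYP-D3(BJ)/def2-SVP gives a barrier, counted from the reactant at its lowest located minimum, that is 6.6 kcal/mol lower, in electronic energy in the gas phase.

B: And another functional on the same basis set?

A: With B3LYP-D3(BJ)/def2-SVP as the reference, PBE0-D3(BJ)/def2-SVP//B3LYP-D3(BJ)/def2-SVP gives a barrier, counted from the reactant at its lowest located minimum, that is 2.3 kcal/mol higher, in electronic energy in the gas phase.

B: The remaining one?

A: With B3LYP-D3(BJ)/def2-SVP as the reference, ωB97X-D/def2-SVP//B3LYP-D3(BJ)/def2-SVP gives a barrier, counted from the reactant at its lowest located minimum, that is 8.3 kcal/mol higher, in electronic energy in the gas phase.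

B: What about a continuum around the molecule?

A: The barrier, counted from the reactant at its lowest located minimum, moves by 0.3 kcal/mol on the way from the gas phase into a conductor-like polarizable continuum model of acetonitrile, at B3LYP-D3(BJ)/def2-SVP, in electronic energy: the two values count as about the same. The barrier, counted from the reactant at its lowest located minimum, moves by 0.5 kcal/mol on the way from the gas phase into the SMD (solvation model based on density) continuum model of acetonitrile, at B3LYP-D3(BJ)/def2-SVP, in electronic energy: the two values count as about the same.

B: And the other solvent?

A: The barrier, counted from the reactant at its lowest located minimum, moves by 0.2 kcal/mol on the way from the gas phase into a conductor-like polarizable continuum model of toluene, at B3LYP-D3(BJ)/def2-SVP, in electronic energy: the two values count as about the same. The barrier, counted from the reactant at its lowest located minimum, moves by 0.4 kcal/mol on the way from the gas phase into the SMD (solvation model based on density) continuum model of toluene, at B3LYP-D3(BJ)/def2-SVP, in electronic energy: the two values count as about the same.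

B: Where does the step lead?

A: The path ends with a reaction energy of 1.5 kcal/mol in electronic energy between the minima at the two ends of the path at ωB97M-V/def2-TZVP//B3LYP-D3(BJ)/def2-SVP in the gas phase. The two species give a reaction energy of 1.5 kcal/mol in electronic energy between the reactant and the product, each at its lowest located minimum at ωB97M-V/def2-TZVP//B3LYP-D3(BJ)/def2-SVP in the gas phase. The calculation also holds a reaction energy of 10.6 kcal/mol in electronic energy between the minima at the two ends of the path at B3LYP-D3(BJ)/def2-SVP in the gas phase. The blind forecast of -21.0 kcal/mol for the reaction energy in electronic energy between the reactant and the product, each at its lowest located minimum at ωB97M-V/def2-TZVP//B3LYP-D3(BJ)/def2-SVP in the gas phase lies 22.5 kcal/mol under the calculated value. By experiment this kind of rearrangement runs downhill, even where a calculation makes it uphill: in solution, propargylic sulfenates as a rule turn wholly into the allenyl sulfoxides.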